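Which bonds change in the step `[H]/[N:5]=[CH:1]/C(=C)[C:8](C)([NH2:4])[CH3:3]>>[H]/[N:4]=[C:8](\C)C(=C)[CH:1]([NH2:5])[CH3:3]`, and how high is its barrier? The steps of one class all share one pattern of changing bonds between the same elements; in this step a carbon-carbon bond forms, a hydrogen-nitrogen bond forms, a carbon-carbon bond breaks, a hydrogen-nitrogen bond breaks, a carbon-nitrogen single bond becomes a double bond and a carbon-nitrogen double bond becomes a single bond; the members are steps that start from one molecule, taken from two public data sets and computed anew. The class takes in which changing bonds share an atom and leaves out all else in a structure; in size the members go up to 10 non-hydrogen atoms.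

C1 is the carbon of an imine and bears one hydrogen; its partner N5 bears one hydrogen as well. Next to C1 stands a carbon with a terminal methylene group, and that same carbon is joined to C8. C8 bears no hydrogen: it holds two methyl groups, one of which is C3, and the primary amino group of N4, with H4 among its hydrogens. The reactant is a single open-chain molecule, with the imine and the amine joined through the methylene-bearing carbon. C3-C8 breaks and C1-C3 forms. N4-H4 breaks and N5-H4 forms. C8-N4 rises to a double bond and C1-N5 drops to a single bond. At the saddle point the reacting atoms C1, C3, C8, N4, H4 and N5 form a ring of six atoms. In the product C1 bears a hydrogen, the methyl group C3 and the amino group of N5, C8 bears one methyl group and is the carbon of a new imine, and N4 bears one hydrogen.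

The two barriers are taken from the minimum at the reactant end of the path; one level serves throughout, B3LYP-D3(BJ)/def2-SVP in the gas phase, for geometries and harmonic frequencies too; in this class one molecule passes through the saddle point. A barrier with zero-point energy is the electronic barrier plus the change in the energy that vibrations retain at absolute zero. For this step the calculation gives 65.6 kcal/mol in electronic energy and 60.6 kcal/mol with zero-point energy: its correction is -5.0 kcal/mol. 39 of this class's steps give a median correction of -3.5 kcal/mol; their middle four fifths span -4.8 kcal/mol to -2.6 kcal/mol; the step told here lies under that range. On a further step of the class take 3.5 kcal/mol off the electronic barrier and keep a margin of 1.3 kcal/mol: that held in at least four of five counted steps. Tried on this step: 65.6 kcal/mol with 3.5 kcal/mol taken off comes to 62.1 kcal/mol; the calculation gives 60.6 kcal/mol: 1.5 kcal/mol off, outside the margin. On the same geometries the more reliable ωB97M-V/def2-TZVP gives this step an electronic barrier of 76.0 kcal/mol.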